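I start with what the forecaster had in hand. It saw the drawn structures, the list of bonds that change, the level and the medium. It saw no energy, no length, no bond order.

Let me lay out the structures for myself. Partner A is `[CH2:7]=[CH:9][C:6](=[CH2:1])Br`, which bears C1, C6, C7 and C9, and partner B is `O=C1CC[CH:5]=[C:3]1Br`, which bears C3 and C5. The whole change is `Br[C:6]([CH:9]=[CH2:7])=[CH2:1].O=C1CC[CH:5]=[C:3]1Br>>O=C1CC[C@@H:5]2[CH2:7][CH:9]=[C:6](Br)[CH2:1][C@:3]12Br`. C7-C5 forms. C1-C3 forms. Inside partner A the bond C9-C6 rises to a double bond. The bonds C7-C9 and C6-C1 each drop to a single bond. In partner B the bond C5-C3 drops to a single bond. The reacting atoms form a ring of six atoms at the transition state, and the path is the endo one. C3 bears a bromine and sits next to the carbonyl carbon. C6 bears the other bromine. C5 and C7 carry only hydrogens besides their carbon neighbours.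

Now the reasoning of the forecaster. The forecaster thought of C5 as the electrophilic site of the enone. It reasoned that the unsubstituted end C7 would reach C5 easily, so that this contact should be the tighter of the two. The forecaster argued that C3 already bears a bromine and the carbonyl, and that the bromine on C6 would add to the burden on the C1 side. The contact between C1 and C3 was therefore expected to stay the wider one. For the barrier, the forecaster judged the bromine on partner B to help a little through its orbital energy, but it thought that the same bromine would add a cost at C3. The bromine on partner A was thought to be a spectator. The forecaster assumed some help from the carbonyl in the endo arrangement, and it weighed all this into one value for the barrier. For the place of the saddle point, the forecaster pictured one bond partly made and the other only starting, and it concluded that the transition state would be central.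

Now I go through the calculation, geometry to begin with. The optimised saddle point has C7-C5 measuring 2.06 Å at the transition state. On this contact, the forecast of 2.20 Å for C7-C5 was 0.14 Å too long, which counts as a hit. The same structure shows C1-C3 measuring 2.47 Å. The forecast of 2.50 Å for C1-C3 was 0.03 Å too long, which counts as a hit.

Next I need an energy, and a convention for it: unless something else is named, an energy here is an electronic energy at PBE0-D3(BJ)/def2-SVP on geometries from B3LYP-D3(BJ)/def2-SVP in the gas phase, and a barrier is counted from the separated molecules. The climb comes out as a barrier of 10.3 kcal/mol in electronic energy above the separated molecules at PBE0-D3(BJ)/def2-SVP//B3LYP-D3(BJ)/def2-SVP in the gas phase. For that height, the blind forecast of 18.0 kcal/mol for the barrier in electronic energy above the separated molecules at PBE0-D3(BJ)/def2-SVP//B3LYP-D3(BJ)/def2-SVP in the gas phase was 7.7 kcal/mol too high.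

How far along the path does the saddle point stand? I need bond orders for that, and the bond orders are of Wiberg's kind, in the IAO basis and the charges are IAO charges, at B3LYP-D3(BJ)/def2-SVP. In the calculation C7-C5 has covered 47% of the way to its product bond order at the transition state, while C1-C3 has covered 25% of the way to its product bond order. On average the two forming bonds stand at 36% of their change in bond order. As to the place on the path, the blind forecast that the transition state would be central does not hold: the transition state is early. PBE0-D3(BJ)/def2-SVP puts this step's barrier too low: on the same geometries ωB97M-V/def2-TZVP gives 19.5 kcal/mol.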